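`[CH:6]#[CH:1].c1coc([S:7][OH:3])c1`

Looking at what sits on the reacting atoms: S7 is bonded directly to a furan ring, at the ring carbon next to the ring oxygen, and it carries O3, which carries H3. In the alkyne, C1 and C6 each bear one hydrogen. The step as drawn: `[CH:6]#[CH:1].c1coc([S:7][OH:3])c1>>c1coc([S@@:7]([CH:1]=[CH2:6])=[O:3])c1`. The step drawn here, read from left to right, is a syn addition of a sulfenic acid to an alkyne over five centres, giving the vinyl sulfoxide. The O3-H3 bond breaks and H3 ends up on C6, where the C6-H3 bond forms. In the same step the C1-S7 bond forms, linking the sulfur to the other alkyne carbon. S7-O3 rises to a double bond, and C6-C1, triple in the alkyne, is a double bond in the product. New in `[CH2:6]=[CH:1][S@@:7](=[O:3])c1ccco1` is the vinyl group on sulfur: C1 bears S7 and one hydrogen, and C6 bears two hydrogens. Barriers from the separated molecules, in electronic energy, in the gas phase, on geometries optimised at B3LYP-D3(BJ)/def2-SVP. Between B3LYP-D3(BJ)/def2-SVP and B3LYP-D3(BJ)/def2-TZVP this step's barrier moves by +1.9 kcal/mol: from 12.0 kcal/mol to 13.9 kcal/mol. In its class 338 steps are computed alike, median move +1.7 kcal/mol; eight of ten of those steps lie between +1.2 kcal/mol and +2.8 kcal/mol: this step lies inside that span. Take what B3LYP-D3(BJ)/def2-SVP gives for the barrier of a next step computed alike, add the class's median, and the result estimates the B3LYP-D3(BJ)/def2-TZVP barrier within an allowance of 1.1 kcal/mol: no fewer than eight of ten counted steps lay within the allowance. Before anything is added, this step's two barriers stand 1.9 kcal/mol apart; the median puts the sum at 13.7 kcal/mol, a distance of 0.2 kcal/mol: within the allowance. This step belongs to the 338 steps counted.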